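`[CH:1]#[CH:5].CO[B:3](OC)[Cl:2]`

Which bonds change in this step, and how far does its barrier depend on the kind of calculation?

The bonds to be made are C1-B3 and C5-Cl2, and the bond to be broken is B3-Cl2, in the reaction `[CH:1]#[CH:5].CO[B:3](OC)[Cl:2]>>CO[B:3](OC)/[CH:1]=[CH:5]\[Cl:2]`. The step drawn here, read from left to right, is a haloboration of an alkyne, boron and the halogen adding to one side over four centres. One molecule, `[CH:1]#[CH:5]`, is ethyne: C1 and C5 share a triple bond, and each carbon bears one hydrogen. The other molecule, `CO[B:3](OC)[Cl:2]`, has B3 bonded to two methoxy groups and to Cl2. In the product, `CO[B:3](OC)/[CH:1]=[CH:5]\[Cl:2]`, C1-C5 drops to a double bond. C1 now bears B3 with its two methoxy groups, C5 now bears Cl2, and the double bond holds B3 and Cl2 cis to each other.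

Counted from the separated molecules: electronic energies, gas phase, geometries from B3LYP-D3(BJ)/def2-SVP throughout. At B3LYP/def2-SVP this step's barrier is 34.5 kcal/mol, at B3LYP-D3(BJ)/def2-SVP 29.0 kcal/mol: a move by -5.5 kcal/mol. For that change the class's median is -8.0 kcal/mol over 53 steps computed alike; eight of ten lie between -10.4 kcal/mol and -6.1 kcal/mol; this step lies over the upper end of that span. For a next step computed alike expect the barrier at B3LYP-D3(BJ)/def2-SVP within 2.4 kcal/mol of its barrier at B3LYP/def2-SVP plus the class's median: it held in eight of ten or more of these steps. Taken as it is, this step's barrier at B3LYP/def2-SVP misses the one at B3LYP-D3(BJ)/def2-SVP by 5.5 kcal/mol; with the median added the sum reads 26.5 kcal/mol and misses by 2.5 kcal/mol: outside the allowance. This step is one of the 53 steps counted.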